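The forecaster had the drawn structures, the list of bonds that change, and the level and medium of the calculation; it had no energy, no length and no bond order. The reactant `[H]/N=[CH:5]\[NH:4][N:1]=[C:3](N)N` is an open chain in which N4 carries a hydrogen and links C5 to N1, while N1 is doubly bonded to C3, a carbon with two amino groups. In the product `[H]/N=[CH:5]\[N:1]1[C:3](N)(N)[NH:4]1` the atoms N1, C3 and N4 make a three-membered ring. To get there, N4-C3 forms, C5-N1 forms and N4-C5 breaks, so the group at C5 moves from one nitrogen to its neighbour while the ring closes.

The forecaster reasoned that the open chain is conjugated along its whole length and that the ring closure would destroy this conjugation. It reasoned that the small ring would add a further cost, so that the product should lie high above the reactant. From this the forecaster inferred that the transition state should be late, with the migrating carbon already bonded for the greater part to its new partner. The forecaster pictured C5 bridging the bond between the two nitrogens, and it expected the new bond to N1 to be fairly short and the old bond to N4 clearly stretched. The amino groups on C3 and the imine nitrogen on C5 were thought to help somewhat, but the forecaster judged that this help would not offset the cost. The barrier was therefore expected to be that of a costly skeletal rearrangement.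

In the optimised saddle point the reacting atoms form a ring of four atoms, and the structure has a single imaginary frequency of 515i cm-1. The migrating carbon comes under scrutiny at its new bond, where the geometry shows C5-N1 measuring 1.73 Å at the transition state. The forecast of 1.70 Å for C5-N1 is 0.03 Å shorter than the calculated value and counts as a hit. The old bond of C5 starts from N4-C5 measuring 1.39 Å at the reactant end of the path, and the saddle point has N4-C5 measuring 1.57 Å at the transition state. For this bond, the forecast of 1.95 Å for N4-C5 is 0.38 Å longer than the calculated value.

How far each bond has come is read from bond orders; the charges are IAO charges and the bond orders are of Wiberg's kind, in the IAO basis, at B3LYP-D3(BJ)/def2-SVP. N4-C3 stands at 85% of its change in bond order at the transition state, and C5-N1 stands at 49% of its change in bond order. N4-C5 stands at 40% of its change in bond order, and on average the three forming and breaking bonds stand at 58% of their change in bond order. As to where the saddle point lies on the path, the blind forecast that the transition state would be late does not hold: the saddle point is central.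

The remaining question is the height of the climb. As a convention, energies are given in electronic energy at ωB97M-V/def2-TZVP//B3LYP-D3(BJ)/def2-SVP in the gas phase, unless something else is named, and a barrier is counted from the minimum at the reactant end of the path. The two ends of the path are separated by a 23.4 kcal/mol reaction energy in electronic energy between the minima at the two ends of the path at ωB97M-V/def2-TZVP//B3LYP-D3(BJ)/def2-SVP in the gas phase. Two other functionals are tried on the same geometries, and with the saddle point and the minima on both sides kept as optimised at B3LYP-D3(BJ)/def2-SVP, the barrier in electronic energy above the minimum at the reactant end of the path in the gas phase comes to 84.8 kcal/mol at B3LYP-D3(BJ)/def2-SVP, 77.7 kcal/mol at M06-2X/def2-TZVP and 79.0 kcal/mol at ωB97M-V/def2-TZVP. Against that number, the blind forecast of 58.0 kcal/mol for the barrier in electronic energy above the minimum at the reactant end of the path at ωB97M-V/def2-TZVP//B3LYP-D3(BJ)/def2-SVP in the gas phase lies 21.0 kcal/mol under the calculated value.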